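`O=c1o[cH:6][c:3](C(F)(F)F)[cH:4][cH:9]1.C[C:5]#[C:8]Br>>C[C:5]1=[C:8](Br)[C@@H:6]2OC(=O)[C@H:9]1[CH:4]=[C:3]2C(F)(F)F`

`C[c:3]1[cH:4][cH:9]c(=O)o[cH:6]1.C[C:5]#[C:8]Br>>C[C:3]1=[CH:4][C@H:9]2C(=O)O[C@@H:6]1[C:8](Br)=[C:5]2C`

Taken from left to right as drawn, the one reaction is a Diels-Alder reaction of a 2-pyrone with an alkyne and so is the other.

One group on C3 separates the two: a trifluoromethyl group in the trifluoromethyl member, a methyl group in the methyl member. On the left-hand side of each reaction stand two molecules: a pyrone carrying that group, and the same bromoalkyne, with a methyl group on C5 and the bromine on C8. The pyrone ring runs from the ring oxygen through C6, C3, C4 and C9 to the carbonyl carbon. On the right-hand side of each stands one bicyclic molecule, in which the ring oxygen and the carbonyl carbon form a lactone bridge between C6 and C9.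

In both members the right-hand side has two new bonds, C9-C5 and C6-C8. None of the bonds of the left-hand side is gone. C3-C6 drops to a single bond, and C9-C4 drops to a single bond. C5-C8 drops from a triple to a double bond, and C4-C3 rises to a double bond.

The changed group sits on C3 on both sides of the reaction. Neither new bond ends on C3. That atom stands next to C6, which carries the new bond C6-C8, and two bonds away from C9, by way of C4.

The reaction energies compared are electronic ones, for the gas phase; right-hand side less left-hand side, taken between the separate, relaxed molecules of the two sides: that is either member's reaction energy; reactants and products keep the structures optimised at B3LYP-D3(BJ)/def2-SVP, at whichever level their energy is computed; which member has the lower, that is the more negative, reaction energy is said only for differences above 1.0 kcal/mol.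

The trifluoromethyl member's reaction energy at M06-2X/def2-TZVP amounts to -39.2 kcal/mol, the methyl member's to -40.6 kcal/mol; the difference comes to 1.4 kcal/mol, and the lower value belongs to the methyl member.

At ωB97M-V/def2-TZVP the trifluoromethyl member shows a reaction energy of -45.2 kcal/mol, the methyl member one of -46.4 kcal/mol; the two differ by 1.2 kcal/mol, with the methyl member the lower.

Subtracting the trifluoromethyl member's reaction energy from the methyl member's gives the energy of a formal exchange: the methyl member's reaction forwards, the trifluoromethyl member's backwards.

As the level changes, the trifluoromethyl member's reaction energy shifts by -6.0 kcal/mol, the methyl member's by -5.8 kcal/mol; the difference reads -1.4 kcal/mol at M06-2X/def2-TZVP and -1.2 kcal/mol at ωB97M-V/def2-TZVP and so changes by 0.2 kcal/mol.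

Within the class (533 counted pairs from 315 reactions), a pair's difference changes by a median of 0.5 kcal/mol, against 4.8 kcal/mol for a reaction energy alone, both as sizes; in eight pairs out of ten the change is 0.8 kcal/mol or less; for the 421 pairs that can be ranked at M06-2X/def2-TZVP, the ranking at ωB97M-V/def2-TZVP is the same in 389, reversed in none and too close to call in 32; that count includes this pair.

For a pair of the class that was not counted, take the difference as it stands at M06-2X/def2-TZVP and use that value at ωB97M-V/def2-TZVP: eight pairs out of ten stay within 0.8 kcal/mol; in 389 of the 421 ranked pairs the lower member stays the same; for a single reaction energy the median shift is 4.8 kcal/mol, two times the difference's 0.5 kcal/mol or more; agreement between the two settings is counted; the accuracy of either level is a separate matter.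

Held against that rule, this pair's difference changes by 0.2 kcal/mol, within the rule's 0.8 kcal/mol; the ranking is the same both times: the methyl member lies lower at M06-2X/def2-TZVP and at ωB97M-V/def2-TZVP.

How often such an estimate holds was counted on some computed cases of the class; for further cases it may hold less often.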